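The forecaster pictured the step `O=[N+]([O-])[C:2]1=[C:11](C(F)(F)F)[C@@:8]2(Cl)[CH:4]=[CH:6][C@@H:9]1[CH2:1][CH2:3]2>>O=[N+]([O-])[c:2]1[cH:9][cH:6][cH:4][c:8](Cl)[c:11]1C(F)(F)F.[CH2:1]=[CH2:3]` as a bicyclic ring system expelling its saturated two-carbon bridge while the six remaining carbons closed into a benzene ring.

The step drawn here, read from left to right, is a retro-Diels-Alder loss of an alkene from a bicyclooctadiene to an arene.

On the left of the drawing, C1 and C3 make up that bridge, with C1 joined to C9 and C3 joined to C8. C8 bears the chlorine and is bonded to C11, which bears the trifluoromethyl group. C9 bears a hydrogen and is bonded to C2, which bears the nitro group. C2 and C11 are linked by a double bond, and so are C4 and C6. On the right stand the substituted arene and ethylene, and the two bonds that break are C8-C3 and C9-C1.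

The forecaster reasoned that the substituents would make the two breaking bonds unequal. It expected C8-C3 to stretch further because the chlorine on C8 should support developing radical or partial-charge character through its lone pairs. It reasoned that C9 would support such character less well, and that C9-C1 would therefore stretch less. The forecaster expected the chlorine and the electron-poor ring to lower the barrier somewhat. It also expected a very exergonic step, and it reasoned that the transition state should therefore be early, with both breaking bonds stretched only in moderation.

Now to the calculation. The saddle point on this path has a single imaginary frequency of 543i cm-1, and the path has a single stage. For the energies, the level is ωB97M-V/def2-TZVP//B3LYP-D3(BJ)/def2-SVP in the gas phase, the energies are given in free energy (low modes after Grimme, 1 atm) and a barrier is counted from the minimum at the reactant end of the path, unless something else is named. Between the two ends of the step, the calculation places a reaction energy of -2.9 kcal/mol in free energy (low modes after Grimme, 1 atm) between the minima at the two ends of the path at ωB97M-V/def2-TZVP//B3LYP-D3(BJ)/def2-SVP in the gas phase. At this level and between these minima, the step is less exergonic than the forecaster expected.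

The height of the climb comes next: with the saddle point and the minima on both sides kept as optimised at B3LYP-D3(BJ)/def2-SVP, the barrier in free energy (low modes after Grimme, 1 atm) above the minimum at the reactant end of the path in the gas phase comes to 26.3 kcal/mol at B3LYP-D3(BJ)/def2-SVP, 30.2 kcal/mol at M06-2X/def2-TZVP, 32.4 kcal/mol at PBE0-D3(BJ)/def2-SVP, 33.9 kcal/mol at ωB97X-D/def2-TZVP and 33.6 kcal/mol at ωB97M-V/def2-TZVP. The blind forecast of 27.0 kcal/mol for the barrier in free energy (low modes after Grimme, 1 atm) above the minimum at the reactant end of the path at ωB97M-V/def2-TZVP//B3LYP-D3(BJ)/def2-SVP in the gas phase proved 6.6 kcal/mol too low.

A continuum treatment of the medium enters at this point: at B3LYP-D3(BJ)/def2-SVP, in electronic energy, the SMD (solvation model based on density) continuum model of acetonitrile in place of the gas phase moves the barrier, counted from the reactant at its lowest located minimum, by 0.9 kcal/mol: the two values count as about the same. Alongside it, at B3LYP-D3(BJ)/def2-SVP, in electronic energy, the SMD (solvation model based on density) continuum model of toluene in place of the gas phase moves the barrier, counted from the reactant at its lowest located minimum, by 0.8 kcal/mol: the two values count as about the same.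

The geometry starts from two bonds of one kind. The optimised reactant has C8-C3 at 1.57 Å at the reactant end of the path, and its partner in the bridge shows C9-C1 at 1.57 Å. At the saddle point the structure has C8-C3 at 2.13 Å at the transition state. The forecast of 2.32 Å for C8-C3 proved 0.19 Å too long. The bond on the other bridgehead stands with C9-C1 at 2.08 Å. The forecast of 2.18 Å for C9-C1 proved 0.10 Å too long, which counts as a hit.

For the electronic picture of this structure, the charges are IAO charges and the bond orders are of Wiberg's kind, in the IAO basis, at B3LYP-D3(BJ)/def2-SVP. The two breaking bonds compare directly: the bond order of C8-C3 at the transition state, 0.45, and that of C9-C1, 0.47, are about the same. The bonds drawn double on the left appear with a C2-C11 bond order of 1.57 at the transition state and a C4-C6 bond order of 1.67, and the bridge itself has a C1-C3 bond order of 1.43. Around the closing ring the calculation has a C8-C4 bond order of 1.19, a C8-C11 bond order of 1.16 and a C6-C9 bond order of 1.19, joined by a C9-C2 bond order of 1.18.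

The leaving bridge can also be followed by its charges. One of its carbons carries a charge of -0.23 e on C1 at the reactant end of the path beside a charge of -0.26 e on C1 at the transition state. The other carries a charge of -0.24 e on C3 at the reactant end of the path beside a charge of -0.27 e on C3 at the transition state.

The motion across the saddle point divides as follows: C8-C3 makes up 47% of the stretching of the two breaking bonds in the imaginary mode, while C9-C1 makes up 53% of the stretching of the two breaking bonds in the imaginary mode.

On the position of the saddle point along the path, C8-C3 has made 53% of its change in bond order at the transition state, and C9-C1 has made 50% of its change in bond order. On average the two breaking bonds stand at 52% of their change in bond order, with a synchronicity of 0.97 at the transition state. The blind forecast that the transition state would be early does not hold: the saddle point is central.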